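`C[C:6]#[N+:4][S-:9].C[C:5]1=[CH:8]CCC1=O`

Two bonds have to be made in this reaction, C6-C8 and S9-C5, and two bonds already present change their order, C6-N4 and C8-C5. The methyl member serves as the case to read through: `C[C:6]#[N+:4][S-:9].C[C:5]1=[CH:8]CCC1=O>>C[C:6]1=[N:4][S:9][C@@:5]2(C)C(=O)CC[C@@H:8]12`. One reactant, `C[C:6]#[N+:4][S-:9]`, is a three-atom unit in which C6 is drawn with a triple bond to N4, N4 bears a positive formal charge and S9 bears a negative formal charge. The other reactant, `C[C:5]1=[CH:8]CCC1=O`, is a five-membered ring with a ketone carbonyl group and one carbon-carbon double bond. That double bond joins C5 and C8. C5 bears a methyl group of its own and stands next to the carbonyl carbon, and C8 bears one hydrogen. The two ends of the three-atom unit reach these two ring carbons: C6-C8 forms at one end and S9-C5 forms at the other. In the drawn product, `C[C:6]1=[N:4][S:9][C@@:5]2(C)C(=O)CC[C@@H:8]12`, C8-C5 is a single bond and C6-N4 is a double bond. Neither of these two breaks. The product holds two five-membered rings that share one bond. The shared bond is C8-C5. One ring is the old one with the carbonyl group, and the other is made up of C6, N4, S9, C5 and C8.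

All of this is common to the four members: methyl, hydrogen, cyanomethyl and difluoromethyl. The ring partner is the same molecule throughout, and the same four atoms take up the new bonds. What varies is the group on C6, and it varies in three further reactants, `[CH:6]#[N+:4][S-:9]`, `N#CC[C:6]#[N+:4][S-:9]` and `FC(F)[C:6]#[N+:4][S-:9]`. This group is bonded directly to C6, one of the atoms that takes up a new bond, and it stands at the opposite end of the three-atom unit from S9, the other such atom of that reactant. As drawn, the members sort by the atom attached to C6. In the hydrogen member that atom is hydrogen; in the methyl, cyanomethyl and difluoromethyl members it is carbon. Within this second group, the carbon on C6 bears three hydrogens in the methyl member, two hydrogens and a cyano group in the cyanomethyl member, and one hydrogen and two fluorine atoms in the difluoromethyl member. The products differ in the same place: `C[C@@:5]12[S:9][N:4]=[CH:6][C@@H:8]1CCC2=O`, `C[C@@:5]12[S:9][N:4]=[C:6](CC#N)[C@@H:8]1CCC2=O` and `C[C@@:5]12[S:9][N:4]=[C:6](C(F)F)[C@@H:8]1CCC2=O` carry the varied group on C6 of the new ring.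

The open questions are plain ones. How high is the barrier for each member? Which quantity changes from member to member along with that barrier? Is it the energy of the whole reaction, a distance at the transition state, or something on the atom that bears the group? The calculation treats each member as one reaction step with one transition state, and whatever is said below belongs to these four members alone.

To begin with a convention, barriers are counted from the separated molecules; unless something else is named they are given in electronic energy, in the gas phase, at ωB97M-V/def2-TZVP//B3LYP-D3(BJ)/def2-SVP. The four members then line up, in rising order of the barrier in electronic energy above the separated molecules at ωB97M-V/def2-TZVP//B3LYP-D3(BJ)/def2-SVP in the gas phase: the difluoromethyl member, 5.9 kcal/mol; the cyanomethyl member, 7.4 kcal/mol; the hydrogen member, 10.0 kcal/mol, and the methyl member, 10.5 kcal/mol, about the same. Across the series there is a range of 4.6 kcal/mol between the lowest and the highest value of the barrier in electronic energy above the separated molecules at ωB97M-V/def2-TZVP//B3LYP-D3(BJ)/def2-SVP in the gas phase in the series. The same saddle points also carry a second set of barriers, with a range of 5.3 kcal/mol between the lowest and the highest value of the barrier in electronic energy above the separated molecules at B3LYP-D3(BJ)/def2-SVP in the gas phase in the series. This second set includes a barrier for the difluoromethyl member of -0.9 kcal/mol in electronic energy above the separated molecules at B3LYP-D3(BJ)/def2-SVP in the gas phase.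

Now the whole reaction, from the two separated reactants to the relaxed product. The four reactions stand, in rising order of the reaction energy in electronic energy between the separate, relaxed molecules of the two sides at ωB97M-V/def2-TZVP//B3LYP-D3(BJ)/def2-SVP in the gas phase: the difluoromethyl member, -56.2 kcal/mol; the cyanomethyl member, -53.6 kcal/mol; the hydrogen member, -47.4 kcal/mol; the methyl member, -45.0 kcal/mol. Does the reaction energy go along with the barrier here?

Among the four members, in every pair that differs in both, the lower barrier in electronic energy above the separated molecules at ωB97M-V/def2-TZVP//B3LYP-D3(BJ)/def2-SVP in the gas phase goes with the lower reaction energy between the separate, relaxed molecules of the two sides.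

Next comes the transition state itself, and for its description the charges are IAO charges and the bond orders are of Wiberg's kind, in the IAO basis, at B3LYP-D3(BJ)/def2-SVP. The transition state is early in all four members. How long are the two contacts at that point? The optimised structures have a C6-C8 distance of 2.17 Å at the transition state of the methyl member and a C6-C8 distance of 2.18 Å at the transition state of the hydrogen member. The two remaining members come with a C6-C8 distance of 2.21 Å at the transition state of the cyanomethyl member and a C6-C8 distance of 2.21 Å at the transition state of the difluoromethyl member. At the other end of the three-atom unit sits the contact between S9 and C5, in the same four structures. There the members stand, in rising order of the length of S9-C5 at the transition state: the methyl member, 2.84 Å; the cyanomethyl member, 2.91 Å, and the hydrogen member, 2.93 Å, about the same; the difluoromethyl member, 2.98 Å. Does the S9-C5 distance at the transition state go along with the barrier?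

Among the four members, in every pair that differs in both, the lower barrier in electronic energy above the separated molecules at ωB97M-V/def2-TZVP//B3LYP-D3(BJ)/def2-SVP in the gas phase goes with the longer S9-C5 distance at the transition state; in one further pair the barrier differs though that distance does not.

Charges at the transition state come next, beginning with the ring atoms C8 and C5. The calculation finds -0.15 e on C8 at the transition state of the methyl member and -0.02 e on C5. Alongside stand -0.14 e on C8 at the transition state of the difluoromethyl member and -0.02 e on C5. The sulfur end of the unit carries 0.03 e on S9 at the transition state of the methyl member and 0.04 e on S9 at the transition state of the hydrogen member. The other two members have 0.05 e on S9 at the transition state of the cyanomethyl member and 0.06 e on S9 at the transition state of the difluoromethyl member. That leaves C6, the atom that bears the varied group. On this atom the members stand, in rising order of the charge on C6 at the transition state: the hydrogen member, -0.05 e; the difluoromethyl member, 0.05 e; the cyanomethyl member, 0.09 e; the methyl member, 0.12 e. Does the charge on C6 at the transition state go along with the barrier?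

Among the four members, in three of the five pairs that differ in both, the lower barrier in electronic energy above the separated molecules at ωB97M-V/def2-TZVP//B3LYP-D3(BJ)/def2-SVP in the gas phase goes with the more negative charge on C6 at the transition state, in the other two with the more positive: the two do not go one way together.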